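Sit for a moment in the forecaster's chair and begin with what it had. It could see the two structures, the bonds that change, the level, the medium and what was asked. Every number of the calculation stayed hidden from it, and those numbers are where this session ends. Here is the step as drawn: `[CH:9]#[CH:6].C1CO[BH:8]O1>>C1CO[B:8]([CH:9]=[CH2:6])O1`. As drawn, from left to right, this step is a hydroboration of an alkyne by a free monomeric borane, boron and hydrogen adding to one side over four centres. Partner A is `[CH:9]#[CH:6]`, which bears C6 and C9, and partner B is `[BH:8]1OCCO1`, which bears H8 and B8.

What can you read off these structures? Partner B is a ring of five atoms, with two carbons, two oxygens and one boron. Both oxygens sit on B8, and B8 also carries H8. Partner A is a bare triple bond, with one hydrogen on each of C6 and C9 and no other group. Three labelled bonds are at stake: C9-B8 forms, C6-H8 forms and B8-H8 breaks. The drawn product keeps a double bond between C9 and C6.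

What would you make of that with nothing else to go on? The forecaster pictured all three changes in one four-centre transition state. The forecaster reasoned that the two oxygens would donate lone-pair density into the empty p orbital of boron, and that B8 would then be a poor electrophile toward the triple bond. The forecaster thought that partner A would offer no activating group to help. The forecaster argued that two molecules would have to come together in a tightly ordered arrangement, and that the entropy lost should add to the electronic barrier. From these points the forecaster inferred one figure for the free-energy barrier. The forecaster expected B8-H8 to be stretched at the saddle point and still unbroken, and it expected C6-H8 to be well on its way. The forecaster judged these stretches to be roughly balanced, and it concluded that the transition state would be central.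

Now open the calculation. How high is the climb? Barriers are counted from the separated molecules; unless something else is named they are given in free energy (low modes after Grimme, 1 M), in the gas phase, at ωB97M-V/def2-TZVP//B3LYP-D3(BJ)/def2-SVP. Start with the electronic energy of bending the two partners into shape. The 7.5 kcal/mol of electronic energy to distort partner A, the 26.1 kcal/mol of electronic energy to distort partner B and the electronic interaction energy of -0.1 kcal/mol between them add up to the barrier of 33.5 kcal/mol in electronic energy above the separated molecules at B3LYP-D3(BJ)/def2-SVP in the gas phase. Next, put a continuum around the molecules and ask about that same electronic climb. Going from the gas phase to the SMD (solvation model based on density) continuum model of acetonitrile at B3LYP-D3(BJ)/def2-SVP, in electronic energy, lowers the barrier, counted from the separated molecules, by 1.2 kcal/mol. Going from the gas phase to a conductor-like polarizable continuum model of toluene at B3LYP-D3(BJ)/def2-SVP, in electronic energy, moves the barrier, counted from the separated molecules, by 0.5 kcal/mol, which counts as about the same. Now to the free energy, level by level. The barrier in free energy (low modes after Grimme, 1 M) above the separated molecules in the gas phase, always with the saddle point and the minima on both sides as optimised at B3LYP-D3(BJ)/def2-SVP, comes to 41.6 kcal/mol at B3LYP-D3(BJ)/def2-SVP, 43.5 kcal/mol at B3LYP-D3(BJ)/6-31G(d), 44.3 kcal/mol at M06-2X/def2-TZVP, 44.6 kcal/mol at ωB97X-D/def2-TZVP and 44.1 kcal/mol at ωB97M-V/def2-TZVP. The blind forecast of 31.0 kcal/mol for the barrier in free energy (low modes after Grimme, 1 M) above the separated molecules at ωB97M-V/def2-TZVP//B3LYP-D3(BJ)/def2-SVP in the gas phase was 13.1 kcal/mol too low.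

And the step as a whole? The calculation arrives at a reaction energy in free energy (low modes after Grimme, 1 M) between the separate, relaxed molecules of the two sides at ωB97M-V/def2-TZVP//B3LYP-D3(BJ)/def2-SVP in the gas phase that comes to -39.4 kcal/mol.

Turn to the saddle point itself, which has a single imaginary frequency of 721i cm-1. Which atoms carry that motion? C6-H8 makes up 80% of the stretching of the three forming and breaking bonds in the imaginary mode. C9-B8 makes up 16% of the stretching of the three forming and breaking bonds in the imaginary mode, and B8-H8 makes up 4% of the stretching of the three forming and breaking bonds in the imaginary mode.

Take the bond to be broken. Partner B begins with a B8-H8 distance of 1.20 Å at the reactant end of the path, and the saddle point has a B8-H8 distance of 1.27 Å at the transition state. The forecast of 1.34 Å for B8-H8 was 0.07 Å too long, which counts as a hit.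

Where does H8 land? The path ends with a C6-H8 distance of 1.10 Å at the product end of the path, and back at the saddle point there is a C6-H8 distance of 1.69 Å at the transition state. The forecast of 1.52 Å for C6-H8 was 0.17 Å too short.

And the bond from boron to carbon? The optimised saddle point has a C9-B8 distance of 1.78 Å, and the path ends with a C9-B8 distance of 1.55 Å at the product end of the path.

Does charge move between the partners? By bond order is meant the Wiberg bond order in the IAO basis, by charge the IAO charge, at B3LYP-D3(BJ)/def2-SVP. Partner A has given up 0.19 e of charge at the transition state, and partner B has taken up 0.19 e of charge at the transition state. For C6 the path runs from -0.20 e on C6 at the reactant end of the path to -0.04 e on C6 at the transition state.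

How far has each bond come, then? The bond order of C9-B8 at the transition state, 0.52, is larger than that of C6-H8, 0.18. At the transition state, C9-B8 is further along than C6-H8. B8-H8 has covered 32% of the way to its product bond order at the transition state. The three forming and breaking bonds have made 34% of their change in bond order on average, and the saddle point shows a synchronicity of 0.74 at the transition state. The blind forecast that the transition state would be central does not hold: this is an early transition state.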